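Which bonds change in `O=[C:1]=[CH2:5].CC(C)(C)[CH:2]=[C:9]=O>>CC(C)(C)[C@H:2]1[C:1](=O)[CH2:5][C:9]1=O`, and what barrier does this step have? In `[CH2:5]=[C:1]=O`, C5 is a methylene end with two hydrogens, joined by a double bond to C1, and C1 carries an oxygen on its other side. In `CC(C)(C)[CH:2]=[C:9]=O`, C2 bears one hydrogen and a tert-butyl group, is joined by a double bond to C9, and C9 carries an oxygen on its other side. Of the four reacting carbons, C2 alone carries a carbon substituent outside the two cumulated chains. C1 and C9 are the central carbons of the two molecules, each with two double bonds and no hydrogen, and C5 and C2 are the end carbons.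

The step drawn here, read from left to right, is a [2+2] cycloaddition of two ketenes to a cyclobutane-1,3-dione.

Two new bonds form, and each joins the end carbon of one molecule to the central carbon of the other: C5-C9 forms, and C1-C2 forms. C5-C1 drops to a single bond, and C2-C9 drops to a single bond. The carbon-oxygen double bonds at C1 and C9 stay as drawn, and no bond breaks. In `CC(C)(C)[CH:2]1[C:1](=O)[CH2:5][C:9]1=O` there is a new four-membered ring, with C2, C1, C5 and C9 in that order around it. C1 and C9 are now ketone carbons. C5 is a ring methylene between those two carbons, and C2 sits between them on the opposite side, bearing its hydrogen and the tert-butyl group.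

Electronic energies in the gas phase, barriers from the separated molecules; both levels on geometries from B3LYP-D3(BJ)/def2-SVP.

From B3LYP/def2-SVP to B3LYP-D3(BJ)/def2-SVP this step's barrier goes from 20.9 kcal/mol to 16.1 kcal/mol: by -4.8 kcal/mol.

Of its class 99 steps are computed alike: for them that move has a median of -6.1 kcal/mol, and eight of ten lie between -8.0 kcal/mol and -4.8 kcal/mol: this step lies at the upper edge of that span.

The barrier at B3LYP/def2-SVP with the class's median added came within 1.9 kcal/mol of the barrier at B3LYP-D3(BJ)/def2-SVP in eight of ten or more of these steps: allow for as much on a next step of the class.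

For this step too the sum came within the allowance: 14.8 kcal/mol, 1.3 kcal/mol from its barrier at B3LYP-D3(BJ)/def2-SVP.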